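What do the drawn structures say before any energy is asked for? In the reactant `C/[CH:3]=[C:1](\N)C[CH:2](O)[CH:8]=O`, C3 carries a methyl group and is joined by a double bond to C1. C1 bears the amino group and a methylene group, and that methylene leads on to C2. C2 holds the hydroxyl group and the aldehyde carbon C8. In the product `C[CH:3]([CH:8]=O)[C:1]1(N)C[CH:2]1O`, C8 sits on C3, and C1, the methylene carbon and C2 make up a three-membered ring.

Which bonds have to change for that? C2-C1 forms and closes the small ring. C8-C3 forms, C2-C8 breaks, and the formyl group thereby passes from C2 to C3. C1-C3 drops to a single bond. At the saddle point the reacting atoms C1, C2, C8 and C3 form a ring of four atoms.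

A sceptic now wants to know what a barrier quoted for this step refers to. The convention has to be fixed, and it is this: the level is B3LYP-D3(BJ)/def2-SVP in the gas phase and the energies are given in electronic energy, unless something else is named; a barrier is counted from the minimum at the reactant end of the path. The saddle point and the minima on both sides were optimised at that level, and every other level is a single point on those structures.

How high is the climb, and how does the number depend on the level that is named with it? Taking one name after another, with the saddle point and the minima on both sides kept as optimised at B3LYP-D3(BJ)/def2-SVP, the barrier in electronic energy above the minimum at the reactant end of the path in the gas phase comes to 51.1 kcal/mol at B3LYP-D3(BJ)/def2-SVP, 52.7 kcal/mol at B3LYP/def2-SVP, 53.5 kcal/mol at M06-2X/def2-TZVP and 53.3 kcal/mol at ωB97M-V/def2-TZVP.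

What does the step cost between its two ends? At the level of the geometries the calculation finds a reaction energy in electronic energy between the minima at the two ends of the path at B3LYP-D3(BJ)/def2-SVP in the gas phase that comes to 12.3 kcal/mol. With the dispersion term left out, there is a reaction energy in electronic energy between the minima at the two ends of the path at B3LYP/def2-SVP//B3LYP-D3(BJ)/def2-SVP in the gas phase that comes to 12.9 kcal/mol. The next level returns a reaction energy in electronic energy between the minima at the two ends of the path at M06-2X/def2-TZVP//B3LYP-D3(BJ)/def2-SVP in the gas phase that comes to 9.6 kcal/mol. The fourth level in the series yields a reaction energy in electronic energy between the minima at the two ends of the path at ωB97M-V/def2-TZVP//B3LYP-D3(BJ)/def2-SVP in the gas phase that comes to 10.3 kcal/mol.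

What part of the barrier belongs to the dispersion term alone? Here at B3LYP-D3(BJ)/def2-SVP, in electronic energy, the D3(BJ) dispersion term lowers the barrier, counted from the minimum at the reactant end of the path, by 1.5 kcal/mol.

Which way do the two remaining levels move the barrier against the level of the geometries, and by what amount? For one of them, set against B3LYP-D3(BJ)/def2-SVP, M06-2X/def2-TZVP//B3LYP-D3(BJ)/def2-SVP raises the barrier, counted from the minimum at the reactant end of the path, by 2.3 kcal/mol, both in electronic energy in the gas phase. For the other, set against B3LYP-D3(BJ)/def2-SVP, ωB97M-V/def2-TZVP//B3LYP-D3(BJ)/def2-SVP raises the barrier, counted from the minimum at the reactant end of the path, by 2.2 kcal/mol, both in electronic energy in the gas phase.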